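The forecaster's first thought on seeing the structures would be a cycloaddition of a four-carbon diene with an alkene. Let us draw what anyone can read off the board. Partner A is `[CH2:9]=[CH:1][C:4](=[CH2:6])C`, which bears C1, C4, C6 and C9, and partner B is `[CH2:5]=[C:8](Cl)C=O`, which bears C5 and C8. In partner A the methyl group stands on C4, and C6 and C9 are the two methylene ends. In partner B the chlorine and the aldehyde group both stand on C8, while C5 is a bare methylene end. The whole change is `C[C:4]([CH:1]=[CH2:9])=[CH2:6].O=C[C:8](Cl)=[CH2:5]>>C[C:4]1=[CH:1][CH2:9][CH2:5][C@:8](Cl)(C=O)[CH2:6]1`. Two bonds form, C9-C5 and C6-C8, and the product is a ring of six atoms with one double bond left in it.

Now the reasoning from the structures alone. The forecaster reasoned that the methyl group on C4 should make C6 the richer end of the diene. It reasoned that C5 should be the more electrophilic carbon of the alkene, since both substituents stand on C8. The forecaster mistook C9-C5 for the good electronic pairing, which on that reasoning would be C6 with C5, and concluded that C9-C5 should be the shorter of the two forming contacts at the saddle point. The contact C6-C8 was expected to stay longer, in the mistaken belief that it joins two substituted carbons, when only C8 is substituted. For the barrier, the forecaster thought that bringing two molecules into one should carry an entropic price in free energy. It argued that the aldehyde group should keep the alkene activated. On position, the forecaster judged that bond making should begin well before the ring geometry is reached, and that the saddle point should therefore come early.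

We turn to the optimised saddle point, where the reacting atoms make a ring of six atoms in the exo arrangement, with the aldehyde carbonyl group s-cis to the reacting double bond beside it. We start with the contact between the two unsubstituted methylene ends, and there the structure has a C9-C5 distance of 2.01 Å at the transition state. The forecast of 2.15 Å for C9-C5 is 0.14 Å longer than the calculated value and counts as a hit. For reference, this same pair of atoms ends at a C9-C5 distance of 1.55 Å at the product end of the path. The other contact is the one to the carbon that bears chlorine and the aldehyde group, and here we find a C6-C8 distance of 2.63 Å at the transition state. On that second distance, the forecast of 2.42 Å for C6-C8 is 0.21 Å shorter than the calculated value.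

Next we ask what holds the two partners in this geometry and what it takes to get there. A word on conventions before any energy goes on the board: unless something else is named, an energy here is a free energy (low modes after Grimme, 1 atm) at PBE0-D3(BJ)/def2-SVP on geometries from B3LYP-D3(BJ)/def2-SVP in the gas phase, and a barrier is counted from the separated molecules. Bending the diene costs 18.4 kcal/mol of electronic energy to distort partner A into its transition-state shape at B3LYP-D3(BJ)/def2-SVP in the gas phase. The alkene needs 10.5 kcal/mol of electronic energy to distort partner B into its transition-state shape at B3LYP-D3(BJ)/def2-SVP in the gas phase. Against these stands an electronic interaction energy of -20.1 kcal/mol between the two distorted partners at the transition state at B3LYP-D3(BJ)/def2-SVP in the gas phase. In electronic energy the calculation gives an 8.9 kcal/mol barrier in electronic energy above the separated molecules at B3LYP-D3(BJ)/def2-SVP in the gas phase. The quantity we really asked about is the free energy of activation, which comes out as a 21.7 kcal/mol barrier in free energy (low modes after Grimme, 1 atm) above the separated molecules at PBE0-D3(BJ)/def2-SVP//B3LYP-D3(BJ)/def2-SVP in the gas phase. As to that height, the blind forecast of 25.5 kcal/mol for the barrier in free energy (low modes after Grimme, 1 atm) above the separated molecules at PBE0-D3(BJ)/def2-SVP//B3LYP-D3(BJ)/def2-SVP in the gas phase lies 3.8 kcal/mol over the calculated value.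

What remains is where along the path this saddle point lies, and for that we look at bond orders. Again a convention: bond orders are Wiberg bond orders in the IAO basis and charges are IAO charges, at B3LYP-D3(BJ)/def2-SVP. We write the two forming bonds side by side: C9-C5 has covered 49% of the way to its product bond order at the transition state, and C6-C8 has covered 19% of the way to its product bond order. Averaging over the pair, on average the two forming bonds stand at 34% of their change in bond order. The blind forecast that the transition state would be early holds: the saddle point is early. This step's electronic barrier is better taken from ωB97M-V/def2-TZVP, which on the same geometries gives 16.8 kcal/mol.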